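`[RhH:5]<-1(<-[CH2:2]=[CH:3]1[C@@H](CCC(N1CCC(CC1)C(=O)OC)=O)N)(<-[P](C)(C)C)(<-[C-:4]#[O+])<-[C-]#[O+]`

Next to the metal sit the hydride H5 and the alkene C2-C3, held side-on; C3 carries a carbon bearing an amino group and a chain that ends in an amide of a six-membered ring with a methyl ester. The step runs as follows: `[RhH:5]<-1(<-[CH2:2]=[CH:3]1[C@@H](CCC(N1CCC(CC1)C(=O)OC)=O)N)(<-[P](C)(C)C)(<-[C-:4]#[O+])<-[C-]#[O+]>>[Rh:5]([C@@H:3]([C@H](N)CCC(=O)N1CCC(C(=O)OC)CC1)[CH3:2])(<-[C-:4]#[O+])(<-[P](C)(C)C)<-[C-]#[O+]`. What happens here is an insertion of an alkene into a rhodium-hydrogen bond that gives the branched alkyl. At the start Rh5 bears trimethylphosphine and two carbon monoxide ligands. OrbMol v2 (a neural network potential) produced both geometries and energies. The alkene starts turned across the bond from Rh5 to H5 and must line up on the way. As drawn, C2-H5 forms, and Rh5-H5 and Rh5-C2 break.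

The forecaster saw the drawing, the kind of step and a note on the starting form, and no number. It took Rh5 for a crowded, saturated centre and reasoned that turning the alkene would cost some of the electron density the metal returned to it, density the carbonyls already drained, and with that a good share of the barrier. It pictured a compact saddle point, a ring of Rh5, H5, C2 and C3 in which the hydride passed to the terminal C2 while C3 stayed on the metal, and it judged the transfer early, with H5 still near Rh5 and C2-H5 still long. It counted placing the metal on the substituted C3 as the more crowded mode, the neighbouring carbon with its amine and chain pressing against the phosphine and carbonyls, and it allowed only small help from the electron-rich phosphine and the nearby amine. For the end it pictured an unsaturated secondary alkyl, probably held by a weak contact from a carbon-hydrogen bond, and it judged that the new carbon-hydrogen and metal-carbon bonds roughly offset the lost metal-hydrogen bond and the lost hold of the alkene. Relief of crowding helped and branching hurt, so it settled on a mildly downhill step with a moderate barrier.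

The remaining steps of the cycle were not computed. One arrangement of the ligands was computed. OrbMol v2 aims to copy ωB97M-V/def2-TZVPD; a small network taught at that level on similar steps corrected its electronic energies. Zero-point energy is missing from the electronic energies, and a hydrogen moves in this step. Numbers mean gas-phase electronic energy, measured from the starting form. The path requires a climb of 16.0 kcal/mol to the saddle point. The path started from one initial conformer. On the barrier the forecaster gave 12.0 kcal/mol, which is 4.0 kcal/mol too low. The step ends 5.9 kcal/mol below its start. The guess for end minus start, -3.0 kcal/mol, was 2.9 kcal/mol too high.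

The geometry of the hydrogen transfer comes next. At the start Rh5-H5 is 1.57 Å, at the saddle point 1.62 Å, and at the saddle point C2-H5 is 1.61 Å, at the end 1.09 Å. Rh5-C2 comes to 2.25 Å at the transition state, and Rh5-C3 measures 2.14 Å in the transition structure. These figures place H5 between Rh5 and C2, with C3 still on the metal. At the transition state C3-C2 reads 1.43 Å; it is 1.39 Å at the start and 1.53 Å at the end. The ring of Rh5, H5, C2 and C3 has these angles: the angle Rh5-H5-C2 is 88° in the transition structure, and the angle C3-Rh5-H5 measures 77° in the transition structure. Among the carbonyls, Rh5-C4 moves from 1.93 Å at the start to 1.90 Å at the transition state. The forecast's picture of the transfer can now be set beside these figures. The guess for C2-H5 in the transition state, 1.72 Å, turned out 0.11 Å too long, and the guess for Rh5-H5 at the saddle point, 1.64 Å, ended up 0.02 Å too long.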